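`CC(=O)[CH:3]=[N+:9]=[N-:7].CCC[C:1](C)=[CH2:6]`

The bonds to be made are C3-C1 and N7-C6 in `CC(=O)[CH:3]=[N+:9]=[N-:7].CCC[C:1](C)=[CH2:6]>>CCC[C@@:1]1(C)[C@H:3](C(C)=O)[N:9]=[N:7][CH2:6]1`. In the same step C3-N9 drops to a single bond and C1-C6 drops to a single bond.

On the left stands `CC(=O)[CH:3]=[N+:9]=[N-:7]`, whose carbon C3 carries one hydrogen and a carbonyl group with its methyl group. C3 is double-bonded to N9, which bears the formal plus charge, and N9 is double-bonded to the terminal N7, which bears the formal minus charge. Beside it stands `[CH2:6]=[C:1](C)CCC`, an alkene with a methylene end, C6, and an inner carbon, C1, that carries a methyl group and a propyl chain.

On the right, `CCC[C@:1]1(C)[CH2:6][N:7]=[N:9][C@H:3]1C(C)=O` holds a ring of five atoms. Going round it, C3 is joined to C1, C1 to C6, C6 to N7, N7 to N9 by a double bond, and N9 back to C3. Neither nitrogen carries a formal charge there. C3 keeps its hydrogen and its carbonyl group, and C1 keeps its methyl group and its propyl chain, so C3 and C1 are both stereocentres as drawn.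

As drawn, from left to right, this step is a 1,3-dipolar cycloaddition of a diazo compound to an alkene.

What the drawing leaves open is the height of the barrier and the place of the transition state on the path. For what comes, unless something else is named, an energy here is an electronic energy at B3LYP-D3(BJ)/def2-SVP in the gas phase and a barrier is counted from the complex of the two partners. Throughout, bond orders are Wiberg bond orders in the IAO basis and charges are IAO charges.

The two pairs of atoms to watch are C3 with C1 and N7 with C6. What separates each pair at a point on the climb, and what has the energy come to there? Once 23% of the stretch of the path in which the bonds change lies behind, the electronic energy at B3LYP-D3(BJ)/def2-SVP in the gas phase has come to 20.2 kcal/mol above the complex of the two partners; C3-C1 measures 2.49 Å (bond order 0.14), N7-C6 measures 2.32 Å (0.17).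

Where on the path does the transition state lie? 43% of the stretch of the path in which the bonds change lies before the transition state.

How high does the transition state stand? The calculation gives a barrier that comes to 24.3 kcal/mol in electronic energy above the complex of the two partners at B3LYP-D3(BJ)/def2-SVP in the gas phase. Next to that stands a barrier that comes to 27.1 kcal/mol in electronic energy above the complex of the two partners at ωB97M-V/def2-TZVP//B3LYP-D3(BJ)/def2-SVP in the gas phase.

How far have the two forming bonds moved at that point? The two forming bonds have made 38% of their change in bond order at the transition state, on average: by that measure (under 40% early, over 60% late) it is early; where it lies on the way, in per cent of the stretch, is another measure.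

The path has a single stage.

What lengths and bond orders do C3-C1 and N7-C6 show once the transition state lies behind? Once 51% of the stretch of the path in which the bonds change lies behind, the electronic energy at B3LYP-D3(BJ)/def2-SVP in the gas phase has come to 23.4 kcal/mol above the complex of the two partners; C3-C1 measures 2.19 Å (bond order 0.44), N7-C6 measures 2.05 Å (0.50). The point at 51% of that stretch is not the path's end: its energy stands 40.3 kcal/mol above the minimum at the product end of the path. The calculation finds a reaction energy that comes to -16.9 kcal/mol in electronic energy between the minima at the two ends of the path at B3LYP-D3(BJ)/def2-SVP in the gas phase. With the geometries unchanged, a better level, ωB97M-V/def2-TZVP, gives this step a reaction energy of -24.7 kcal/mol.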